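`CC(C)/[CH:3]=[S+:5]/[O-:4].c1coc([CH:1]=[CH2:7])c1>>CC(C)[C@@H:3]1[S:5][O:4][CH2:7][C@H:1]1c1ccco1`

`CC(C)/[CH:3]=[S+:5]/[O-:4].C1CC1[CH:1]=[CH2:7]>>CC(C)[C@@H:3]1[S:5][O:4][CH2:7][C@H:1]1C1CC1`

The pair shown is made of two reactions of a single class: from left to right as drawn, a 1,3-dipolar cycloaddition of a sulfine (a thiocarbonyl oxide) to an alkene each time.

The 2-furyl member and the cyclopropyl member differ in a single group: the substituent on C1 is a 2-furyl group in the one and a cyclopropyl group in the other. On the left-hand side of each reaction stand two separate molecules. One is the sulfine, in which C3 carries an isopropyl group and a double bond to S5, and S5, with a formal positive charge, is bonded to O4, with a formal negative charge. The other is an alkene, whose double bond joins C1 to the terminal methylene carbon C7. On the right-hand side stands one molecule, with a five-membered ring of the atoms C3, S5, O4, C7 and C1, and both formal charges are gone. Two bonds are new in both members: C3-C1 forms, and O4-C7 forms. C3-S5 drops to a single bond, and C1-C7 drops to a single bond. The changed group stands directly on C1, an atom whose bonds change, on each side: on the left-hand side on an alkene carbon next to C7, on the right-hand side on a ring carbon bonded to C3 and C7.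

What is compared throughout is the electronic reaction energy at B3LYP-D3(BJ)/def2-SVP; a reaction energy is, for both members, the difference between the separate, relaxed molecules of the two sides, left-hand side subtracted from right-hand side; lower means more negative or less positive, and a lower member is named only where the two differ by more than 1.0 kcal/mol; in the solvent model no structure is relaxed again: reactants and products stand as optimised in the gas phase.

The 2-furyl member has a reaction energy of -40.1 kcal/mol in the gas phase, the cyclopropyl member one of -43.5 kcal/mol; the two differ by 3.4 kcal/mol, with the cyclopropyl member the lower.

For the reaction energy in a conductor-like polarizable continuum model of toluene the calculation returns -38.3 kcal/mol for the 2-furyl member and -41.7 kcal/mol for the cyclopropyl member, so that the cyclopropyl member lies 3.4 kcal/mol lower.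

The cyclopropyl member's reaction energy less the 2-furyl member's equals the energy of an exchange on paper, in which the cyclopropyl member's reaction runs forwards and the 2-furyl member's backwards.

The 2-furyl member's reaction energy shifts by +1.8 kcal/mol between the gas phase and the conductor-like model of toluene; the cyclopropyl member's shifts by +1.8 kcal/mol: the difference stays at -3.4 kcal/mol, the same to the tenth.

The count for this class covers 480 pairs built from 376 reactions: this change of medium shifts a reaction energy by 1.8 kcal/mol and the difference within a pair by 0.3 kcal/mol, median sizes; in eight pairs out of ten the difference changes by at most 0.5 kcal/mol; 374 pairs can be ranked in the gas phase, and in the conductor-like model of toluene the ranking is unchanged in 364, reversed in none and lost, as too close, in 10; this pair is part of that count.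

If a further pair from the class is to be judged, the difference in the conductor-like model of toluene can be put equal to the one in the gas phase, a rule that is off by 0.5 kcal/mol or less eight times out of ten; the lower member stays the lower in 364 of 374 pairs that can be ranked; single reaction energies are shifted at least twice as much, 1.8 kcal/mol against 0.3 kcal/mol in the median; the 0.5 kcal/mol reflects how the differences scatter, not how accurate the continuum model is.

In this pair the difference is the same to the tenth at both settings, within the rule's 0.5 kcal/mol; the ranking is the same both times: the cyclopropyl member lies lower in the gas phase and in the conductor-like model of toluene.

How often such an estimate holds was counted on some computed cases of the class; for further cases it may hold less often.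

Oxidised sulfur needs a larger basis than def2-SVP. With the geometries unchanged, a better level, ωB97M-V/def2-TZVP, gives gas-phase reaction energies of -33.0 kcal/mol for the 2-furyl member and -35.2 kcal/mol for the cyclopropyl member.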